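Look at what is drawn before you touch any energy. The nitrone `C1CC1[N+:6](=[CH2:7])[O-:2]` has a cyclopropyl group on N6, and its two outer atoms are O2 and the methylene end C7. The cyclopentene `FC(F)(F)[C:9]1=[CH:8]CCC1` has a trifluoromethyl group on C9, while its neighbour C8 carries a hydrogen. In the second member the partner is `FC(F)[C:9]1=[CH:8]CCC1`, with a difluoromethyl group on that same C9. That is the one change: a fluorine of the group on C9 has become a hydrogen. Everything else in the pair stays as it was.

What happens to these molecules? You can read it from the reaction as drawn: `C1CC1[N+:6](=[CH2:7])[O-:2].FC(F)(F)[C:9]1=[CH:8]CCC1>>FC(F)(F)[C@@:9]12CCC[C@@H:8]1[O:2][N:6](C1CC1)[CH2:7]2`. Two bonds form, C7-C9 and O2-C8. C7-N6 drops to a single bond, and C9-C8 drops to a single bond. A new five-membered ring results, made of C7, C9, C8, O2 and N6. The varied group sits directly on C9, an atom that receives a new bond, and C9 becomes a quaternary carbon.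

So what should the change do? The forecaster reasoned that the nitrone would supply the electrons and that the alkene's empty orbital would control the reaction. The forecaster argued that the trifluoromethyl group would withdraw more strongly than the difluoromethyl group and that it would lower that empty orbital further. The forecaster judged that this electronic effect would decide the matter. It expected the trifluoromethyl member to have the lower barrier and expected a definite gap to the difluoromethyl member.

Unless something else is named, barriers are counted from the separated molecules and given in electronic energy, in the gas phase, at ωB97M-V/def2-TZVP//B3LYP-D3(BJ)/def2-SVP. On the direction of the effect, the blind forecast that the trifluoromethyl member would have the lower barrier holds: the barrier in electronic energy above the separated molecules at ωB97M-V/def2-TZVP//B3LYP-D3(BJ)/def2-SVP in the gas phase for the difluoromethyl member, 9.6 kcal/mol, is higher than that for the trifluoromethyl member, 8.1 kcal/mol. The blind forecast of 1.5 kcal/mol for the gap by which the trifluoromethyl member would lie below the other, both barriers taken in electronic energy above the separated molecules at ωB97M-V/def2-TZVP//B3LYP-D3(BJ)/def2-SVP in the gas phase, came out exactly right, which counts as a hit. The barrier in electronic energy above the separated molecules at ωB97M-V/def2-TZVP//B3LYP-D3(BJ)/def2-SVP in the gas phase of the difluoromethyl member lies 1.5 kcal/mol above that of the trifluoromethyl member.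

Now look at each transition state in turn. By bond order is meant the Wiberg bond order in the IAO basis, by charge the IAO charge, at B3LYP-D3(BJ)/def2-SVP. Start with C9, the atom that bears the group. What charge does it carry? The charge on C9 at the transition state of the difluoromethyl member, -0.08 e, is more positive than that at the transition state of the trifluoromethyl member, -0.11 e.

How far has each new bond come, then? C7-C9 and O2-C8 are about equally far along at the transition state of the trifluoromethyl member, and at the transition state of the difluoromethyl member, C7-C9 and O2-C8 are about equally far along. What about the other reacting atoms, and the two bonds set against each other across the pair? The two members are about the same in the share of its change in bond order that C7-C9 has made, the share of its change in bond order that O2-C8 has made, the charge on C7, the charge on O2 and the charge on C8, all at the transition state. And where on the path does the saddle point sit? The transition state is early in both members.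

Where does the step end? The reaction energy in electronic energy between the separate, relaxed molecules of the two sides at ωB97M-V/def2-TZVP//B3LYP-D3(BJ)/def2-SVP in the gas phase for the trifluoromethyl member, -39.6 kcal/mol, and that for the difluoromethyl member, -39.1 kcal/mol, are about the same.

One more pair of barriers remains for you to weigh. The barrier in electronic energy above the separated molecules at B3LYP-D3(BJ)/def2-SVP in the gas phase for the trifluoromethyl member, 2.5 kcal/mol, is lower than that for the difluoromethyl member, 4.1 kcal/mol.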